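Which bonds have to be made and broken in `[CH:3]#[CH:5].CC(C)(C)[S:1][OH:4]>>CC(C)(C)[S@:1]([CH:5]=[CH2:3])=[O:4]`, and what do the molecules on each side look like?

C3-H4 and C5-S1 have to be made, and O4-H4 has to be broken. As drawn, from left to right, this step is a syn addition of a sulfenic acid to an alkyne over five centres, giving the vinyl sulfoxide. The left side holds two molecules. One is ethyne, with C3 and C5 joined by a triple bond and one hydrogen on each carbon. The other is a sulfenic acid: S1 bears a tert-butyl group and a single bond to O4, and O4 bears H4. The right side holds one molecule. There C3 and C5 are joined by a double bond and make up a vinyl group: C5 carries one hydrogen and S1, while C3 carries two hydrogens, its original one and the former H4. S1 has three partners, the tert-butyl group, C5 and O4, with O4 drawn doubly bonded. The drawing gives S1 a defined configuration.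

Reaction energies are differences between the separate, relaxed molecules of the two sides; the two levels differ in how the energy is computed, not in the structures: the geometries are those of B3LYP-D3(BJ)/def2-SVP; the comparison is of electronic energies in the gas phase. This step's reaction energy reads -29.6 kcal/mol at B3LYP-D3(BJ)/def2-SVP and -35.2 kcal/mol at B3LYP-D3(BJ)/def2-TZVP: the reaction energy shifts by -5.6 kcal/mol. Within the class, over 289 counted steps, shifts run from -6.6 kcal/mol to -4.5 kcal/mol in eight cases of ten, with a median of -5.9 kcal/mol; among those counted, this step lies inside that span. On a further step of the class, its reaction energy at B3LYP-D3(BJ)/def2-SVP less 5.9 kcal/mol stands for the one at B3LYP-D3(BJ)/def2-TZVP; 1.4 kcal/mol is the margin, as far as that span reaches from the median; it is the shift's spread that the margin measures: how near either level comes to the true value is another matter. On this step: -29.6 kcal/mol less 5.9 kcal/mol gives -35.5 kcal/mol; the value computed at B3LYP-D3(BJ)/def2-TZVP is -35.2 kcal/mol, a gap of 0.3 kcal/mol, inside the margin.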